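A: In `C[C@@:5]1(C(=O)C(F)(F)F)[CH2:2][N:7]1[N:3]=O>>C[C:5](C(=O)C(F)(F)F)=[CH2:2].O=[N+:3]=[N-:7]`, two bonds have to break, C5-N7 and C2-N7. C5-C2 rises to a double bond, and N7-N3 gains double-bond character.

B: What do we start from, atom by atom?

A: The reactant `C[C@@:5]1(C(=O)C(F)(F)F)[CH2:2][N:7]1[N:3]=O` holds a three-membered ring of C5, C2 and N7. N7 carries the nitroso group through N3. C5 carries a methyl group and a carbonyl group that bears a trifluoromethyl group. C5 and C2 end up in `C=C(C)C(=O)C(F)(F)F`, while N7, N3 and the oxygen leave as `[N-]=[N+]=O`.

B: And what do you call that?

A: The step drawn here, read from left to right, is a cheletropic loss of nitrous oxide from an N-nitrosoaziridine.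

B: Then two questions are open. How high is the barrier to taking N7 out of the ring, and how far does that number differ from level to level? Where were the structures found?

A: The saddle point and the minima on both sides were optimised at B3LYP-D3(BJ)/def2-SVP, and every other level is a single point on those geometries. What follows is electronic energy at B3LYP-D3(BJ)/def2-SVP in the gas phase wherever nothing else is named, with each barrier counted from the reactant at its lowest located minimum. For this ring opening, the calculation gives a 21.8 kcal/mol barrier in electronic energy above the reactant at its lowest located minimum at B3LYP-D3(BJ)/def2-SVP in the gas phase.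

B: What lies between the two sides of the step?

A: The step comes with a reaction energy of -27.4 kcal/mol in electronic energy between the separate, relaxed molecules of the two sides at B3LYP-D3(BJ)/def2-SVP in the gas phase.

B: Take the levels one at a time, one basis set after another. What does B3LYP-D3(BJ)/6-31G(d) say about the same saddle point?

A: That single point shows a 20.2 kcal/mol barrier in electronic energy above the reactant at its lowest located minimum at B3LYP-D3(BJ)/6-31G(d)//B3LYP-D3(BJ)/def2-SVP in the gas phase. For the two sides it shows a reaction energy of -26.5 kcal/mol in electronic energy between the separate, relaxed molecules of the two sides at B3LYP-D3(BJ)/6-31G(d)//B3LYP-D3(BJ)/def2-SVP in the gas phase. In electronic energy in the gas phase, the change from B3LYP-D3(BJ)/def2-SVP to B3LYP-D3(BJ)/6-31G(d)//B3LYP-D3(BJ)/def2-SVP lowers the barrier, counted from the reactant at its lowest located minimum, by 1.6 kcal/mol.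

B: Next B3LYP/def2-SVP. What stands there for the same two questions?

A: This single point carries a 22.2 kcal/mol barrier in electronic energy above the reactant at its lowest located minimum at B3LYP/def2-SVP//B3LYP-D3(BJ)/def2-SVP in the gas phase. The step there has a reaction energy of -31.9 kcal/mol in electronic energy between the separate, relaxed molecules of the two sides at B3LYP/def2-SVP//B3LYP-D3(BJ)/def2-SVP in the gas phase. In electronic energy in the gas phase, the change from B3LYP-D3(BJ)/def2-SVP to B3LYP/def2-SVP//B3LYP-D3(BJ)/def2-SVP moves the barrier, counted from the reactant at its lowest located minimum, by 0.4 kcal/mol, which counts as about the same.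

B: And B3LYP/6-31G(d), the remaining one of that family?

A: The ring opening there has a 20.7 kcal/mol barrier in electronic energy above the reactant at its lowest located minimum at B3LYP/6-31G(d)//B3LYP-D3(BJ)/def2-SVP in the gas phase. Its two sides stand at a reaction energy of -31.0 kcal/mol in electronic energy between the separate, relaxed molecules of the two sides at B3LYP/6-31G(d)//B3LYP-D3(BJ)/def2-SVP in the gas phase. In electronic energy in the gas phase, the change from B3LYP-D3(BJ)/def2-SVP to B3LYP/6-31G(d)//B3LYP-D3(BJ)/def2-SVP lowers the barrier, counted from the reactant at its lowest located minimum, by 1.1 kcal/mol.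

B: Now the other functionals. What does ωB97X-D/def2-TZVP give for the loss of N7 from the ring?

A: That single point shows a 26.1 kcal/mol barrier in electronic energy above the reactant at its lowest located minimum at ωB97X-D/def2-TZVP//B3LYP-D3(BJ)/def2-SVP in the gas phase. Its two sides stand at a reaction energy of -29.5 kcal/mol in electronic energy between the separate, relaxed molecules of the two sides at ωB97X-D/def2-TZVP//B3LYP-D3(BJ)/def2-SVP in the gas phase. In electronic energy in the gas phase, the change from B3LYP-D3(BJ)/def2-SVP to ωB97X-D/def2-TZVP//B3LYP-D3(BJ)/def2-SVP raises the barrier, counted from the reactant at its lowest located minimum, by 4.3 kcal/mol.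

B: And the last one, ωB97M-V/def2-TZVP?

A: Here the step has a 27.0 kcal/mol barrier in electronic energy above the reactant at its lowest located minimum at ωB97M-V/def2-TZVP//B3LYP-D3(BJ)/def2-SVP in the gas phase. The two sides come with a reaction energy of -26.2 kcal/mol in electronic energy between the separate, relaxed molecules of the two sides at ωB97M-V/def2-TZVP//B3LYP-D3(BJ)/def2-SVP in the gas phase. In electronic energy in the gas phase, the change from B3LYP-D3(BJ)/def2-SVP to ωB97M-V/def2-TZVP//B3LYP-D3(BJ)/def2-SVP raises the barrier, counted from the reactant at its lowest located minimum, by 5.2 kcal/mol.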